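Start with the drawing and the groups on the reacting atoms: `C/[N+:3]([CH2-:6])=[CH:1]\[C:8](C)=O.COC[C:2]#[C:9]C>>COC[C:2]1=[C:9](C)[CH2:6][N:3](C)[C@@H:1]1[C:8](C)=O`. The step drawn here, read from left to right, is a 1,3-dipolar cycloaddition of an azomethine ylide to an alkyne.

Take the ylide, `[CH2-:6]/[N+:3](C)=[CH:1]/[C:8](C)=O`, and ask what stands at each end. C1 carries one hydrogen and an acetyl group, whose carbonyl carbon is C8. C6 is a methylene end with a formal negative charge. Between them stands N3, which has a methyl group and a formal positive charge, a double bond to C1 and a single bond to C6. Now you turn to the alkyne, `C[C:9]#[C:2]COC`. What sits on its triple bond? C2 bears a methoxymethyl group, and C9 bears a methyl group. Which atoms meet? C1 joins C2 in the new bond C1-C2, and C6 joins C9 in the new bond C6-C9. What do these two new bonds make? They close a five-membered ring of C1, C2, C9, C6 and N3. N3 and C6 carry no formal charge in that ring. C2-C9 is a double bond there, where the alkyne had a triple bond, and C1-N3 is a single bond, where the ylide had a double bond. C1 is drawn as a stereocentre, with the acetyl group and one hydrogen on it.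

Both barriers start from the separated molecules; B3LYP-D3(BJ)/def2-SVP, gas phase, is the level of geometries, harmonic frequencies and energies alike; in this class two molecules meet at the saddle point. A barrier with zero-point energy is the electronic barrier plus the change in the energy that vibrations retain at absolute zero. This step's barrier: 2.1 kcal/mol in electronic energy, 3.4 kcal/mol with zero-point energy; the correction is +1.3 kcal/mol. Among 209 steps of this class the correction runs from +0.7 kcal/mol to +1.6 kcal/mol in four cases of five, with +1.2 kcal/mol as its median; the step told here lies inside that range. To estimate a further step of this class, add 1.2 kcal/mol to its electronic barrier and expect to be within 0.5 kcal/mol, as for at least four in five counted steps. Tried on this step: 2.1 kcal/mol and 1.2 kcal/mol add up to 3.3 kcal/mol; the calculation gives 3.4 kcal/mol: 0.1 kcal/mol off, inside the margin.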